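What could the forecaster see, and what not? It saw the drawn reaction: `c1(ccccc1)-c1oc(C)c(CCOc2ccc(cc2)C[C@@]2([C:7]([O-:9])=O)C=CC=CO2)n1.C[CH2:1][Br:4]>>c1ccc(-c2nc(c(o2)C)CCOc2ccc(C[C@]3([C:7]([O:9][CH2:1]C)=O)OC=CC=C3)cc2)cc1.[Br-:4]`. It saw no number of any calculation.

On the left, O9 carries the negative charge of the carboxylate group. C7 joins that group to a ring carbon, which also bears the ring oxygen and a methylene group leading to a benzene ring. In bromoethane, C1 is the methylene carbon and holds Br4. On the right, O9 is bonded to C1 in an ethyl ester, and bromide stands alone. O9-C1 forms and C1-Br4 breaks.

What happens here is an SN2 attack on an alkyl halide by a carboxylate.

What has to be known? Three things: the height of the barrier, and the length of each of the two bonds at the transition state.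

The forecaster pictured O9 attacking C1 opposite Br4. It reasoned that a bare anion would be a strong nucleophile. It expected an attractive well between the anion and bromoethane to offset the central climb. The methyl group on C1 should add some cost to the barrier. The ring oxygen should make the carboxylate slightly less basic, and the quaternary centre should add some hindrance. The forecaster reasoned that the large substrate could repay part of this through weak contacts with the ethyl hydrogens. It concluded that these effects would balance into one positive figure for the barrier. The forecaster reasoned that the step should be clearly exothermic, with a somewhat early transition state. C1-Br4 should be stretched only moderately, and O9-C1 should stay long compared with its length in the ester.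

What does the height come to?

The source of both geometries and energies is OrbMol v2 (a neural network potential).

Gas-phase electronic energy is meant, measured from the separate molecules, where nothing else is named.

The computation finds a 2.2 kcal/mol barrier. The blind guess of 4.0 kcal/mol for the barrier came out 1.8 kcal/mol too high. The barrier belongs to a single initial conformer.

Ahead of the lengths, what bonding do the atoms share at the transition state? Bond orders (Wiberg) and charges are those of GFN2-xTB. The transition state carries an O9-C1 bond order of 0.30 at the transition state, a C1-Br4 bond order of 0.53 and a C7-O9 bond order of 1.39.

Now the forming bond: how long is it in the product, and how long at the saddle point? The ester shows an O9-C1 separation of 1.46 Å at the path's end, and the saddle point shows O9-C1 measuring 2.06 Å at the saddle. The forecast of 2.02 Å for O9-C1 came out 0.04 Å too short.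

The breaking bond poses the same question from the other side. Bromoethane shows C1-Br4 measuring 1.98 Å at the path's reactant end, and the saddle point shows C1-Br4 measuring 2.46 Å at the transition state. The guess of 2.29 Å for C1-Br4 lay 0.17 Å too short. The potential was fitted to ωB97M-V in def2-TZVPD.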